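Let us put the step on the board and take our time with it: `C[N-:9][N+:2]#[C:8]c1cccc(C#N)c1.FC(F)(F)[N:1]=[CH2:5]>>C[N:9]1[N:2]=[C:8](c2cccc(C#N)c2)[N:1](C(F)(F)F)[CH2:5]1`. Partner A is `C[N-:9][N+:2]#[C:8]c1cccc(C#N)c1`, which bears N2, C8 and N9, and partner B is `[CH2:5]=[N:1]C(F)(F)F`, which bears N1 and C5.

We begin with what sits on the reacting atoms. C8 carries a benzene ring, and that ring carries a cyano group. N9 carries a methyl group. N2 stands between C8 and N9 and carries no group of its own. On the other molecule, N1 carries a trifluoromethyl group, and C5 is a methylene end with two hydrogens.

The step drawn here, read from left to right, is a 1,3-dipolar cycloaddition of a nitrile imine to an imine.

Now we compare left and right. Two bonds form, C8-N1 and N9-C5, and a ring of five atoms closes. N1-C5 drops to a single bond. C8-N2 is drawn triple on the left and double on the right. The formal charges on N9 and N2 are gone on the right. That leaves us several open questions. How long are the new bonds at the saddle point? How far has each one come? Where does the transition state lie between the two ends? Which partner gives electrons? How high is the climb, and where does the step end?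

We take the distances first. In the optimised structure, C8-N1 at the transition state, 2.39 Å, is longer than N9-C5, 2.16 Å. For comparison, we write beside these a C8-N1 distance of 1.44 Å at the product end of the path and an N9-C5 distance of 1.46 Å.

How far has each new bond come? We need one convention on the board here: the charges are IAO charges and the bond orders are of Wiberg's kind, in the IAO basis. At the saddle point we find C8-N1 with a bond order of 0.17 at the transition state and N9-C5 with a bond order of 0.31. Around the ring we also find C8-N2 with a bond order of 2.13, N1-C5 with a bond order of 1.61 and N9-N2 with a bond order of 1.39. C8-N1 has made 16% of its change in bond order, and N9-C5 has made 29% of its change in bond order. On average the two forming bonds stand at 23% of their change in bond order, and the transition state is early.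

Which partner gives electrons? For this question we turn to the frontier orbitals, and energies enter the discussion here. Unless the sentence names something else, read every energy as free energy (harmonic, 1 atm) at B3LYP-D3(BJ)/def2-SVP in the gas phase and every barrier as measured from the complex of the two partners. The gap from the HOMO of partner A to the LUMO of partner B, 4.5 eV, is smaller than the gap from the HOMO of partner B to the LUMO of partner A, 6.3 eV. Next we look at the two nitrogen ends, each at both points of the path. In partner A the calculation has a charge of -0.29 e on N9 at the reactant end of the path and a charge of -0.21 e on N9 at the transition state. In partner B it has a charge of -0.32 e on N1 at the reactant end of the path and a charge of -0.38 e on N1 at the transition state.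

How high is the climb? From the complex, the computed path passes over a barrier of 6.3 kcal/mol at B3LYP-D3(BJ)/def2-SVP in the gas phase, in free energy (harmonic, 1 atm), above the complex of the two partners.

And where does the step end? The new ring stands at the close of the path, with a -44.0 kcal/mol reaction energy at B3LYP-D3(BJ)/def2-SVP in the gas phase, in free energy (harmonic, 1 atm), between the minima at the two ends of the path.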